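Which ring of atoms carries the bond changes in `Cl[C:4]1=[CH:6][CH:2]=[CH:5]CC1.O=C[CH:1]=[CH2:3]>>O=C[C@H:1]1[C@H:5]2CC[C@:4](Cl)([CH:6]=[CH:2]2)[CH2:3]1`?

As drawn, from left to right, this step is a Diels-Alder reaction.

Six atoms make up that ring: C4, C6, C2 and C5 from one molecule, C1 and C3 from the other.

What are the molecules on the two sides? On the left stands `Cl[C:4]1=[CH:6][CH:2]=[CH:5]CC1`, a six-membered carbon ring with the double bonds C4-C6 and C2-C5, joined to each other through C6-C2. Beside it stands acrolein, `[CH2:3]=[CH:1]C=O`, with its double bond C3-C1. On the right stands one molecule, the bicyclic `O=C[C@@H:1]1[CH2:3][C@@:4]2(Cl)[CH:6]=[CH:2][C@@H:5]1CC2`, in which three two-carbon bridges join C4 and C5.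

Which bonds are new, and which are gone? Two bonds form, C4-C3 and C5-C1. C4-C6 drops to a single bond, as do C2-C5 and C3-C1, and C6-C2 rises to a double bond. The drawing shows no atom leaving either molecule.

What sits at the reacting atoms? Chlorine sits on C4, which carries no hydrogen. The formyl group sits on C1, and C3 is a methylene end. C5 carries one hydrogen, as do C6 and C2. In the product, C1, C4 and C5 are stereocentres.

The two reaction energies told here are taken between the separate, relaxed molecules of the two sides, as the product side's energy less the reactant side's; in this class two molecules become one; a single level serves throughout, B3LYP-D3(BJ)/def2-SVP in the gas phase, for geometries and harmonic frequencies too; each species counts as an ideal gas at 1 atm, 298.15 K.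

This step's reaction energy is -35.3 kcal/mol in electronic energy and -16.6 kcal/mol in free energy: a correction of +18.7 kcal/mol.

The entropy term alone comes to +15.1 kcal/mol: the product is one molecule where two moved and turned freely, and that motion is now vibration; beside the entropy term stands +3.6 kcal/mol of zero-point energy and thermal enthalpy.

Leaving the class aside and counting all 22,021 computed steps in which two molecules become one, none larger than 28 non-hydrogen atoms, the median of the corrections is +18.1 kcal/mol and four in five fall between +16.1 kcal/mol and +19.7 kcal/mol; without a class to go by, the estimate is the electronic reaction energy plus 18.1 kcal/mol, give or take 2.0 kcal/mol. That margin comes from the classes counted, most of them cycloadditions, and does not hold for every class: many steps that join two molecules add only about 15 kcal/mol.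

Set apart as this class, 4,078 counted steps show a median correction of +18.9 kcal/mol, with +17.3 kcal/mol to +19.7 kcal/mol for four in five; the step told here stands inside that range.

For a further step of the class: add 18.9 kcal/mol to its electronic reaction energy to obtain the one in free energy; margin 1.6 kcal/mol, that range's farthest reach from its median; such a margin covers the correction alone and says nothing of how accurate either reaction energy is.

The coarser rule, worked on this step, gives -17.2 kcal/mol where the calculation has -16.6 kcal/mol: 0.6 kcal/mol apart, inside the coarser rule's margin of 2.0 kcal/mol.

By the class's rule the estimate is -35.3 kcal/mol plus 18.9 kcal/mol, or -16.4 kcal/mol: a gap of 0.2 kcal/mol to the computed -16.6 kcal/mol, inside that rule's margin of 1.6 kcal/mol; the nearer estimate is the class's.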